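A: `[Rh+2:2]<-1<-2<-3<-4(<-[cH]5[cH-]1[cH]4[cH]3[cH]52)([O:1]C(=[O:4])C(C)(C)C)<-[n:3]1c2ccc(cc2c([nH]c1-c1ccc2c(cccc2)[cH:5]1)=O)OC>>[Rh+2:2]<-1<-2<-3<-45(<-[O:1]=C(C(C)(C)C)[OH:4])(<-[cH]6[cH]1[cH]2[cH]3[cH-]46)<-[n:3]1c2ccc(OC)cc2c(=O)[nH]c1-c1ccc2ccccc2[c:5]15` Both energies and geometries were obtained with OrbMol v2 (a neural network potential). Walk me in from the methoxy end.

B: The methoxy group sits on a benzene ring. That ring is fused to a six-membered ring holding a carbonyl and two nitrogens, one bearing hydrogen and the other labelled N3. The carbon between those nitrogens carries a naphthalene. C5 is the naphthalene carbon beside that attachment, next to the ring fusion, and it bears H5. From N3 we reach Rh2.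

A: What else is on the metal?

B: At the start Rh2 bears cyclopentadienyl and pivalate. The pivalate sits on Rh2 through O1, and its other oxygen is O4.

A: Which atoms move?

B: As drawn, Rh2-C5 and H5-O4 form, and C5-H5 breaks. What happens here is a carbon-hydrogen cleavage at rhodium in which a bound carboxylate takes the hydrogen.

A: Does C5 touch the metal before the step begins?

B: The drawing omits it, but at the start C5 is in contact with Rh2.

A: What charge does the drawing leave us with?

B: The whole carries a single positive charge overall, with no counterion.

A: Which form of the carboxylate serves as zero?

B: The start is the form with one arm of the carboxylate free, and the cost of getting there from the chelate is not counted.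

A: Then give me the carbon on its way to the metal.

B: At the start Rh2-C5 is 2.51 Å, at the saddle point 2.21 Å, at the end 2.04 Å. At the start C5-H5 is 1.08 Å, at the transition state 1.28 Å. H5-O4 is 1.38 Å at the saddle and 0.98 Å at the end.

A: How does the hydrogen travel between carbon and oxygen?

B: The angle C5-H5-O4 is 167° at the saddle point.

A: And the atoms around the metal?

B: Rh2-O1 comes to 2.06 Å at the saddle, against 2.03 Å at the start and 2.13 Å at the end. At the transition state the angle N3-Rh2-C5 is 77°, at the end 79°. The angle O1-Rh2-C5 is 100° at the transition state. In the end drawing, Rh2, N3, C5 and two carbons form a five-membered ring, and the acid stays on Rh2 through O1.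

A: Which level stands behind the energies?

B: OrbMol v2 aims to copy ωB97M-V/def2-TZVPD, and a small network trained at that level on similar steps corrected its electronic energies.

A: And on what scale do we read them?

B: The scale is gas-phase electronic energy, from the first minimum. The step climbs a barrier of 5.0 kcal/mol. The barrier is that of a single initial conformer.

A: Where does the step finish?

B: Counted from the start, the final form is 14.5 kcal/mol lower. The end form faces a return barrier of 19.5 kcal/mol.

A: What sits outside those energies?

B: The electronic energies include no zero-point energy, and a hydrogen moves in this step.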